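`COC/[N:6]=[CH:4]/[N-:3][N+:9]#[C:8]C`

The one bond you have to make here is C8-N6, and you have no bond to break outright. Here is the reaction as drawn: `COC/[N:6]=[CH:4]/[N-:3][N+:9]#[C:8]C>>COC[n:6]1[c:8](C)[n:9][n:3][cH:4]1`. The step drawn here, read from left to right, is a ring closure of an N-imidoyl nitrile imine to a 4H-1,2,4-triazole.

Let us read the left side together, atom by atom. The methoxymethyl group stands on N6. N6 is joined to C4 by a double bond, and C4 carries a hydrogen. C4 is singly bonded to N3, which bears the negative charge. N3 is bonded to N9, which bears the positive charge. N9 is joined to C8 by a triple bond, and C8 carries the methyl group.

Now the right side. The molecule there has a ring of five atoms, with the methoxymethyl group on one nitrogen and the methyl group on the neighbouring carbon. The ends of the chain, N6 and C8, are the atoms that meet. In the drawing, C4-N6 drops to a single bond, C8-N9 drops to a double bond and N3-C4 rises to a double bond.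

Three things stay open, and we take them as we walk the path: the place of the transition state, the height of the barrier, and the progress of the bond change there.

Before any numbers, the ground rules. What follows is electronic energy at B3LYP-D3(BJ)/def2-SVP in the gas phase wherever nothing else is named, with each barrier counted from the minimum at the reactant end of the path. Bond orders are Wiberg bond orders in the IAO basis and charges are IAO charges. The path has a single stage.

Put your finger on N6 and C8, the two atoms that have to meet. 1% into the stretch of the path in which the bonds change, the electronic energy at B3LYP-D3(BJ)/def2-SVP in the gas phase stands at 5.8 kcal/mol above the minimum at the reactant end of the path; C8-N6 is 2.61 Å long (bond order 0.12).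

Where does the transition state lie? The transition state comes at 17% of the stretch of the path in which the bonds change.

How high does the calculation put the barrier to closing C8-N6? You get a barrier in electronic energy above the minimum at the reactant end of the path at B3LYP-D3(BJ)/def2-SVP in the gas phase that comes to 6.4 kcal/mol. Right beside it stands a barrier in electronic energy above the minimum at the reactant end of the path at ωB97M-V/def2-TZVP//B3LYP-D3(BJ)/def2-SVP in the gas phase that comes to 4.7 kcal/mol.

And how far has the bond change come at the transition state? Judged by how far the bond change has come at the transition state, 12% (under 40% early, over 60% late), the transition state is early; the per cent of the stretch says where it lies on the way, which is another measure.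

At what point of the stretch is C8-N6 half changed? C8-N6 is half changed at 57% of the stretch of the path in which the bonds change.

Now look at C8 and N6 once more. 96% into the stretch of the path in which the bonds change, the electronic energy at B3LYP-D3(BJ)/def2-SVP in the gas phase stands at 30.5 kcal/mol below the minimum at the reactant end of the path; C8-N6 is 1.51 Å long (bond order 1.10).

Mind you, the point at 96% of that stretch is not the path's end: its energy stands 23.2 kcal/mol above the minimum at the product end of the path. The whole step comes to a reaction energy of -53.7 kcal/mol in electronic energy between the minima at the two ends of the path at B3LYP-D3(BJ)/def2-SVP in the gas phase. On the same geometries the more reliable ωB97M-V/def2-TZVP gives this step a reaction energy of -61.2 kcal/mol.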